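`CN(C)C(=O)[CH:9]=[N+:5]=[N-:8].C[C:2]#[C:1]c1ccco1`

At the reactant end of the path, this case has two separate molecules. One is a diazo compound: C9 carries a hydrogen and the dimethylamide group and is doubly bonded to N5, which is in turn doubly bonded to the terminal N8, with a formal positive charge on N5 and a formal negative charge on N8. The other is an alkyne: C2 bears a methyl group, C1 bears a furan ring, and a triple bond joins the two. The reaction as drawn is `CN(C)C(=O)[CH:9]=[N+:5]=[N-:8].C[C:2]#[C:1]c1ccco1>>CN(C)C(=O)[C@@H:9]1[N:5]=[N:8][C:1](c2ccco2)=[C:2]1C`. The step drawn here, read from left to right, is a 1,3-dipolar cycloaddition of a diazo compound to an alkyne.

Reading across the arrow, two bonds form, C9-C2 and N8-C1, and they close a ring of five atoms running through C9, N5, N8, C1 and C2. C9-N5 drops to a single bond. C2-C1 is triple on one side of the arrow and double on the other. The furan ring stays on C1 and the methyl group on C2. C9 becomes a ring carbon bearing its hydrogen and the dimethylamide group, and it is a stereocentre as drawn. In the transition state, the carbonyl group on C9 is s-trans, with its oxygen on the side of its bond to C9 away from the double bond C9-N5.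

Here the level is B3LYP-D3(BJ)/def2-SVP in the gas phase, energies are told in electronic energy and a barrier is measured from the complex of the two partners, save where something else is named. By bond order is meant the Wiberg bond order in the IAO basis, by charge the IAO charge.

Where does the transition state lie? The transition state is reached at 31% of the stretch of the path in which the bonds change. Is that transition state early or late? Early or late is judged here by the bond orders: on average the two forming bonds have come 27% of their way at the transition state (early under 40%, late over 60%), which makes it early; the place on the way, in per cent of the stretch, is a second measure. Attention at the saddle point goes to C9, C2, N8 and C1, where at 31% of the stretch of the path in which the bonds change, the electronic energy at B3LYP-D3(BJ)/def2-SVP in the gas phase is 25.0 kcal/mol above the complex of the two partners, with C9-C2 at 2.19 Å (bond order 0.33), N8-C1 at 2.37 Å (0.24).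

How high is the barrier? The calculation gives a 25.0 kcal/mol barrier in electronic energy above the complex of the two partners at B3LYP-D3(BJ)/def2-SVP in the gas phase. Beside it stands a 25.8 kcal/mol barrier in electronic energy above the complex of the two partners at ωB97M-V/def2-TZVP//B3LYP-D3(BJ)/def2-SVP in the gas phase. The path has a single stage.

What do the same four atoms, C9, C2, N8 and C1, show on the product side of the saddle point? At 96% of the stretch of the path in which the bonds change, the electronic energy at B3LYP-D3(BJ)/def2-SVP in the gas phase is 23.3 kcal/mol below the complex of the two partners, with C9-C2 at 1.53 Å (bond order 0.98), N8-C1 at 1.59 Å (0.96). The point at 96% of that stretch is not the path's end: its energy stands 14.9 kcal/mol above the minimum at the product end of the path. The whole step carries a -38.2 kcal/mol reaction energy in electronic energy between the minima at the two ends of the path at B3LYP-D3(BJ)/def2-SVP in the gas phase.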